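A: Here are the drawn structures, the substrate and the fluorobenzyl azide on the left, the product on the right: `c1sc([C:6]#[CH:2])nc1C(N1CCN(CC1)CC)=O.c1(ccc(C[N:9]=[N+:7]=[N-:4])cc1)F>>C(=O)(c1csc(-[c:6]2[n:4][n:7][n:9](Cc3ccc(cc3)F)[cH:2]2)n1)N1CCN(CC)CC1`

B: What can be read off them?

A: C2 is the terminal alkyne carbon and carries a hydrogen. C6 is its neighbour and is bonded to the thiazole ring. In the azide, N9 carries the fluorobenzyl group, N7 is the central nitrogen and N4 the end nitrogen.

B: And what changes between the two sides?

A: C2-N9 forms and C6-N4 forms, and a new ring closes through C2, C6, N4, N7 and N9. This is a cycloaddition of an azide to a terminal alkyne that gives the 1,4-triazole.

B: Take someone who has only the drawings. What would that reader say about the barrier?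

A: The forecaster was given the drawings, the bonds that change, the method and what was asked, but no number. The forecaster reasoned that the azide must bend and give up its linear delocalisation, and that this distortion should cost energy. The forecaster reasoned that the thiazole ring and its amide carbonyl group should polarise the alkyne, and that this should lower the barrier compared with a simple alkyl alkyne.

B: Would anything offset that?

A: The forecaster argued that attraction between the two partners should be partly lost at the tight transition state, and that this should offset some of the activation by the thiazole.

B: And the geometry?

A: The forecaster reasoned that the azide's highest occupied orbital has its largest weight on N9, so N9 should attack the electrophilic terminal carbon C2. It expected C2-N9 to be the more advanced bond. It expected C6-N4 to be the less advanced bond, with C6 the more substituted and less electrophilic carbon.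

B: Now the calculation. What stands behind its numbers?

A: The neural network potential OrbMol v2 gave the energies and coordinates. The potential mimics ωB97M-V/def2-TZVPD. A small network taught on related steps at the potential's target DFT level corrected both geometries and energies. From here on, barriers count from the complex of both partners, in gas-phase electronic energy.

B: How high is the climb?

A: The two partners face a 25.6 kcal/mol barrier. The blind forecast of 22.0 kcal/mol for the barrier lies 3.6 kcal/mol under the calculated value. Only one starting conformer and arrangement of the partners was followed.

B: And the balance of the whole step?

A: The calculation puts the step at a -70.5 kcal/mol reaction energy from the first minimum to the last.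

B: How far have the bonds changed at the saddle point?

A: GFN2-xTB provided the Wiberg bond orders and the charges. The two new bonds appear as C2-N9 with a bond order of 0.31 in the transition structure and C6-N4 with a bond order of 0.24.

B: And the bonds of the alkyne and the azide?

A: The optimised structure has C2-C6 with a bond order of 2.50, N9-N7 with a bond order of 1.44 and N7-N4 with a bond order of 2.13.

B: What distances do the new bonds have in the product?

A: The product has C2-N9 measuring 1.34 Å at the end of the path and a C6-N4 distance of 1.36 Å at the path's product end.

B: And at the saddle point itself?

A: At the terminal carbon, the transition state shows C2-N9 of length 2.05 Å at the saddle point. The forecast of 2.05 Å for C2-N9 is exactly the calculated value. At the carbon bonded to the thiazole ring stands a C6-N4 distance of 2.22 Å at the transition state. The guess of 2.30 Å for C6-N4 is 0.08 Å longer than the calculated value.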